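`Fc1cccc(C[N+:6]([B-:9](F)(F)[CH2:3][CH:1]=[CH2:8])=[CH2:4])c1`

Take the structures as drawn, and start with what sits on the reacting atoms. You have a nitrogen, N6, with a formal positive charge. It carries a benzyl group whose ring bears one fluorine, it is double-bonded to the methylene carbon C4, and it is bonded to the boron B9. That boron has a formal negative charge and holds two fluorines and an allyl chain: C3 sits on boron, C1 comes next, and C8 is the methylene end, double-bonded to C1. Here is the reaction: `Fc1cccc(C[N+:6]([B-:9](F)(F)[CH2:3][CH:1]=[CH2:8])=[CH2:4])c1>>Fc1cccc(C[N:6]([B:9](F)F)[CH2:4][CH2:8][CH:1]=[CH2:3])c1`.

As drawn, from left to right, this step is a transfer of the allyl group from boron to the imine carbon within the adduct of an allylborane with an imine, over a ring of six, giving an aminoborane.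

Now compare the two sides. C8-C4 forms, and C3-B9 breaks. C1-C3 rises to a double bond, while C8-C1 and N6-C4 each drop to a single bond. On the right you see no formal charges on N6 and B9, and the boron keeps its two fluorines. Count round the atoms involved: C8, C1, C3, B9, N6, C4, and back to C8. That makes six. The calculation has them in a boat at the transition state.

The drawing leaves two things open: where the transition state lies along the path, and how the two bonds share out their change. So let us walk the path. For the energies, the setting, unless another is named: electronic energy, B3LYP-D3(BJ)/def2-SVP, the gas phase, with a barrier measured from the minimum at the reactant end of the path. The bond orders are of Wiberg's kind, in the IAO basis.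

Look at C8 and C4, and at C3 and B9. The point at 4% of the stretch of the path in which the bonds change has an electronic energy at B3LYP-D3(BJ)/def2-SVP in the gas phase of 3.1 kcal/mol above the minimum at the reactant end of the path, with 2.74 Å for C8-C4 (bond order 0.07), 1.68 Å for C3-B9 (0.82).

Where does the transition state lie? The transition state lies at 45% of the stretch of the path in which the bonds change.

How high is the climb? The path has a barrier that comes to 10.4 kcal/mol above the minimum at the reactant end of the path, in electronic energy at B3LYP-D3(BJ)/def2-SVP in the gas phase. Beside it stands a barrier that comes to 14.9 kcal/mol above the minimum at the reactant end of the path, in electronic energy at ωB97M-V/def2-TZVP//B3LYP-D3(BJ)/def2-SVP in the gas phase.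

Is this transition state early or late? Early or late is judged here by the bond orders: on average the two forming and breaking bonds have come 41% of their way at the transition state (early under 40%, late over 60%), which makes it central; the place on the way, in per cent of the stretch, is a second measure.

Along the path the bonds change in one stage.

Do C8-C4 and C3-B9 change together or one after the other? Along the path C8-C4 and C3-B9 change together.

Where does each bond reach the middle of its change? C8-C4 reaches half of its change at 49% of the stretch of the path in which the bonds change, and C3-B9 reaches half of its change at 52% of that stretch.

Now go on along the path and look again at C8 and C4, and at C3 and B9. The point at 96% of the stretch of the path in which the bonds change has an electronic energy at B3LYP-D3(BJ)/def2-SVP in the gas phase of 15.3 kcal/mol below the minimum at the reactant end of the path, with 1.59 Å for C8-C4 (bond order 0.95), 2.53 Å for C3-B9 (0.07).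

The point at 96% of that stretch is not the path's end: its energy stands 10.1 kcal/mol above the minimum at the product end of the path. For the step as a whole you have a -25.4 kcal/mol reaction energy between the minima at the two ends of the path, in electronic energy at B3LYP-D3(BJ)/def2-SVP in the gas phase.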